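Start with the groups on and next to the reacting atoms in `Cl[C:4]1=[CH:3][CH2:11][CH2:13][CH:5]=[CH:12]1.Cl[C:10]#[CH:6]>>Cl[c:4]1[cH:3][cH:11][cH:13][cH:5][cH:12]1.Cl[CH:10]=[CH2:6]`. The step drawn here, read from left to right, is a transfer of two hydrogens from a cyclohexadiene to an alkyne, drawn as one step. What is the molecule on the left? It is a six-membered carbon ring, a chlorocyclohexadiene, with C4-C3 and C5-C12 drawn as double bonds and a chlorine on C4. Where are the reacting atoms in that ring? They are C11 and C13, two neighbouring methylene carbons joined by C11-C13. H11 sits on C11 and H13 on C13, while the next ring atoms, C3 and C5, each carry one hydrogen. And the partner? You are looking at chloroethyne, whose triple bond C6-C10 has a chlorine on C10 and a hydrogen on C6. Now follow the two hydrogens. C11-H11 breaks and H11-C6 forms; C13-H13 breaks and H13-C10 forms. What do you have on the right? The ring is now the benzene ring of chlorobenzene. The other product is chloroethene, with a new double bond C6-C10: C10 bears chlorine and the former H13, and C6 bears its original hydrogen and the former H11. Electronic energies in the gas phase, barriers from the separated molecules; both levels on geometries from B3LYP-D3(BJ)/def2-SVP. +10.9 kcal/mol: by so much this step's barrier moves from B3LYP-D3(BJ)/def2-SVP, 21.9 kcal/mol, to ωB97M-V/def2-TZVP, 32.8 kcal/mol. The moves of 46 steps computed alike in its class have the median +11.0 kcal/mol; eight of ten are found in the span from +10.8 kcal/mol to +11.4 kcal/mol: this step lies inside that span. Take the barrier at B3LYP-D3(BJ)/def2-SVP of a next step computed alike and add the median of its class; the barrier at ωB97M-V/def2-TZVP should lie within 0.4 kcal/mol of that: it held in eight of ten or more of these steps. With nothing added this step's barriers at B3LYP-D3(BJ)/def2-SVP and at ωB97M-V/def2-TZVP lie 10.9 kcal/mol apart; counting the median in, the sum is 32.9 kcal/mol, the distance 0.1 kcal/mol: within the allowance. This step is itself among the 46 steps counted.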